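`C1N[C@H]1[C:8](=[O:4])[C:5]#[CH:3]`

Both substrates carry a terminal alkyne joined through C5 to a carbonyl carbon, C8, whose oxygen is O4. In `C1N[C@H]1[C:8](=[O:4])[C:5]#[CH:3]` the remaining group on C8 is an aziridin-2-yl ring, bonded through a ring carbon, with the ring nitrogen one atom removed from C8. In `CN[C:8](=[O:4])[C:5]#[CH:3]` it is a methylamino group, and nitrogen is bonded to C8 directly. The step moves H3 from the alkyne terminus to the carbonyl oxygen: C3-H3 breaks and O4-H3 forms, through a ring of five reacting atoms, as in `C1N[C@H]1[C:8](=[O:4])[C:5]#[CH:3]>>C1N[C@H]1[C+:8]([OH:4])[C:5]#[C-:3]`. The products are drawn with a negative formal charge on C3 and a positive one on C8. The varied group stands on C8, next to O4, the atom that takes up the hydrogen.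

From the structures, the forecaster reasoned that the carbanion end would be the same in both members and that the comparison should rest on how the group on C8 carries the developing positive charge. It reasoned that the lone pair of the methylamino nitrogen could take over that charge once O4 holds the hydrogen. The aziridine nitrogen was thought to be too remote from C8 to help. The forecaster expected a transition state with the hydrogen already passing to oxygen to inherit a share of this stabilisation, and it expected the cyclic path to cost both members alike.

For the energies, barriers are counted from the minimum at the reactant end of the path; unless something else is named they are given in electronic energy, in the gas phase, at ωB97M-V/def2-TZVP//B3LYP-D3(BJ)/def2-SVP. The calculation gives the effect of the exchange directly: the barrier in electronic energy above the minimum at the reactant end of the path at ωB97M-V/def2-TZVP//B3LYP-D3(BJ)/def2-SVP in the gas phase of the methylamino member lies 3.5 kcal/mol below that of the aziridin-2-yl member. On the order of the two members, the blind forecast that the methylamino member would have the lower barrier holds: the barrier in electronic energy above the minimum at the reactant end of the path at ωB97M-V/def2-TZVP//B3LYP-D3(BJ)/def2-SVP in the gas phase for the methylamino member, 75.3 kcal/mol, is lower than that for the aziridin-2-yl member, 78.8 kcal/mol. On its size, the blind forecast of 6.0 kcal/mol for the gap by which the methylamino member would lie below the other, both barriers taken in electronic energy above the minimum at the reactant end of the path at ωB97M-V/def2-TZVP//B3LYP-D3(BJ)/def2-SVP in the gas phase, came out 2.5 kcal/mol too large. At the far end of the path, the calculation finds that the reaction energy in electronic energy between the minima at the two ends of the path at ωB97M-V/def2-TZVP//B3LYP-D3(BJ)/def2-SVP in the gas phase for the aziridin-2-yl member, 45.2 kcal/mol, is higher than that for the methylamino member, 42.7 kcal/mol.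

The transition states come next; by bond order is meant the Wiberg bond order in the IAO basis, by charge the IAO charge, at B3LYP-D3(BJ)/def2-SVP. According to the calculation, the transition state is late in both members. For the two bonds to H3, at the transition state of the aziridin-2-yl member, C3-H3 is further along than O4-H3, and at the transition state of the methylamino member, O4-H3 is less advanced than C3-H3. The calculation also finds that the two members are about the same in the mean share of their change in bond order that the two forming and breaking bonds have made, the charge on H3 and the synchronicity, all at the transition state. The charges on the two heavy atoms that exchange the hydrogen remain. At the carbon that gives up H3, the charge on C3 at the transition state of the aziridin-2-yl member, -0.19 e, is more positive than that at the transition state of the methylamino member, -0.23 e. At the oxygen beside the varied position, the charge on O4 at the transition state of the methylamino member, -0.47 e, is more negative than that at the transition state of the aziridin-2-yl member, -0.42 e. Which of these charges goes with the barrier in this pair?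

In this pair the lower barrier in electronic energy above the minimum at the reactant end of the path at ωB97M-V/def2-TZVP//B3LYP-D3(BJ)/def2-SVP in the gas phase goes with the more negative charge on O4 at the transition state.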